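How high is the barrier for this amide to turn? Begin with the drawing, and keep it in front of you: `N(c1ccc(cc1)-c1nc2[cH:7][c:3](ccc2[nH]1)[NH:1][C:6]([C@@H:2]1CC1(F)F)=[O:5])C(=O)c1ccccc1Cl`. Your eye goes first to the amide in the middle of the chain, where C6 carries O5 and N1 carries H1. On the carbon side, C6 is bonded to C2, a member of a difluorocyclopropane ring. On the nitrogen side, N1 is bonded to C3, a carbon of the benzo ring of a benzimidazole, with C7 as its neighbour in that ring. Far off at the other end, the benzimidazole holds a phenyl ring, and that ring leads through a second amide to a chlorophenyl ring. What happens here is a turn around the carbon-nitrogen bond in an N-aryl amide. The axis is C6-N1, and the drawing leaves you some questions about it. Which atom swings past O5? Does the axis bond alter on the way? Does N1 keep its shape? Does the benzimidazole stay where it is? The origin of coordinates and energies is a neural network potential, OrbMol v2. Take the swing first. H1 and C3 trade places: H1 is on the side of O5 in the form it leaves, C3 in the form it reaches. In the form it leaves the torsion angle O5-C6-N1-H1 is about 0°, at the saddle point 67°, in the form it reaches about -175°. At the saddle point the dihedral angle O5-C6-N1-C3 comes to -61°; it is about 170° in the form it leaves and about 0° in the form it reaches. At the saddle point H1 and C3 straddle the carbonyl plane and lean toward O5. Now the axis. C6-N1 is 1.36 Å in the form it leaves, 1.44 Å in the transition structure and 1.36 Å in the form it reaches. And the shape of N1? The sum of the three bond angles at N1 moves from 359° through about 335° at the saddle to 360°. And the benzimidazole? The group joined through C3-N1 turns as well. The tilt about C3-N1, counted from flat, reads about 35° in the transition structure, against about 60° in the form it leaves and about 25° in the form it reaches. Look also at the carbonyl carbon and its partners. C6-C2 is 1.49 Å at the transition state, against 1.50 Å in the form it leaves and 1.50 Å in the form it reaches. C6-O5 comes to 1.20 Å at the saddle, against 1.21 Å in the form it leaves and 1.21 Å in the form it reaches. OrbMol v2 approximates ωB97M-V/def2-TZVPD. Now you can return to the opening question. Gas-phase electronic energy is meant, measured from the starting form, except where stated. The turn takes a climb of 16.8 kcal/mol in electronic energy to the saddle point and carries a free energy barrier of 16.3 kcal/mol at 298 K and one atmosphere (low modes treated after Grimme). A single starting conformer stands behind the barrier. The end lies at 0.4 kcal/mol in electronic energy against the start, which counts as level. In free energy at 298 K, end minus start is 0.7 kcal/mol. Just one of the two ways over the top was computed.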